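Which bonds have to be made and broken here? Read them off the reaction as drawn: `C/[CH:4]=[C:3](/C)N.[H]/N=[CH:2]/[NH:7]C>>[H]/N=[CH:2]/[CH:4](C)[C:3](C)(N)[NH:7]C`. C2-C4 is a new bond, and so is N7-C3. N7-C2 breaks. C3-C4 drops to a single bond.

Now look at the atoms themselves. In the left-hand molecule, C3 carries a methyl group and an amino group, and C4 carries a methyl group and a hydrogen. In its partner, C2 has a double bond to a nitrogen with one hydrogen on it and a single bond to N7, which carries a methyl group. On the right of the arrow, C2 keeps that double bond and is joined to C4, while N7 is joined to C3. So C4 and C3 now stand between C2 and N7 in one open chain.

How do these atoms meet? At the saddle point the reacting atoms C2, C3, C4 and N7 form a ring of four atoms. The saddle point and the minima on both sides were optimised at B3LYP-D3(BJ)/def2-SVP in the gas phase, and every other level you meet today is a single point on those geometries.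

Two questions are open. How high is this saddle point? And how far does its barrier differ from level to level?

Here is the convention for what comes: barriers are counted from the separated molecules; unless something else is named they are given in electronic energy, in the gas phase, at B3LYP-D3(BJ)/def2-SVP. The step, then, carries a barrier of 47.2 kcal/mol in electronic energy above the separated molecules at B3LYP-D3(BJ)/def2-SVP in the gas phase.

Now for the single points. What do you get with the dispersion term left out? The calculation gives a barrier of 55.9 kcal/mol in electronic energy above the separated molecules at B3LYP/def2-SVP//B3LYP-D3(BJ)/def2-SVP in the gas phase. The next single point brings a barrier of 50.6 kcal/mol in electronic energy above the separated molecules at M06-2X/def2-TZVP//B3LYP-D3(BJ)/def2-SVP in the gas phase. The last one comes to a barrier of 48.6 kcal/mol in electronic energy above the separated molecules at ωB97M-V/def2-TZVP//B3LYP-D3(BJ)/def2-SVP in the gas phase.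

You now hold four barriers for this saddle point, so measure each single point against the geometry's own level. What does the dispersion term do to the barrier? At B3LYP-D3(BJ)/def2-SVP, in electronic energy, the D3(BJ) dispersion term lowers the barrier, counted from the separated molecules, by 8.7 kcal/mol. Turn to the next single point: set against B3LYP-D3(BJ)/def2-SVP, M06-2X/def2-TZVP//B3LYP-D3(BJ)/def2-SVP raises the barrier, counted from the separated molecules, by 3.4 kcal/mol, both in electronic energy in the gas phase. And for the last one, set against B3LYP-D3(BJ)/def2-SVP, ωB97M-V/def2-TZVP//B3LYP-D3(BJ)/def2-SVP raises the barrier, counted from the separated molecules, by 1.4 kcal/mol, both in electronic energy in the gas phase.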